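Bonds to make and break, by label, straight off the drawn reaction: `CCOc1ccc(/[N:5]=[CH:4]/[C:9](C)=[N+:6]=[N-:1])cc1>>CCOc1ccc(-[n:5]2[cH:4][c:9](C)[n:6][n:1]2)cc1`. As drawn, from left to right, this step is a ring closure of an alpha-diazoimine to a 1,2,3-triazole.

Drawn bond changes first: N5-N1 forms, and nothing is marked as breaking outright. Now the reactant, so I can find these atoms again later. N5 is the imine nitrogen. It carries a benzene ring with an ethoxy group para to N5, and it is double-bonded to C4. C4 is the imine carbon; it has one hydrogen and a single bond to C9. C9 carries a methyl group and is the diazo carbon, double-bonded to N6, which is in turn double-bonded to N1. Formal charges sit on the diazo unit: plus on N6, minus on N1, neutral overall. N1 is the terminal nitrogen, with N6 as its one neighbour. Note the connectivity: N5, C4, C9, N6 and N1 make an open chain of five atoms with N5 and N1 at its ends, so joining those two ends closes a ring.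

The product has that five-membered ring, with three nitrogens and two carbons, and the formal charges are gone. N5 now has the aryl group and two ring neighbours, C4 and N1. In a Kekulé drawing of the triazole, N5-C4 and C9-N6 drop to single bonds and C4-C9 rises to a double bond. C4 bears its hydrogen and C9 its methyl group on the new ring.

One level throughout, B3LYP-D3(BJ)/def2-SVP, geometries and harmonic frequencies included; 298.15 K, an ideal gas at 1 atm; in this class one molecule passes through the saddle point; each barrier is taken from the minimum at the reactant end of the path. Zero-point energy, thermal enthalpy and entropy all change on the way up; the first two changes, and minus the temperature times the third, make the electronic barrier a free energy of activation. This step's barrier is 6.6 kcal/mol in electronic energy and 7.3 kcal/mol in free energy: a correction of +0.7 kcal/mol. Taken alone the entropy term amounts to +1.6 kcal/mol; with one molecule, translation is kept and rotation nearly so, and what changes is vibration. Among 38 steps of this class the correction runs from +0.2 kcal/mol to +1.1 kcal/mol in four cases of five, with +0.8 kcal/mol as its median; the step told here lies inside that range. An estimate for a further step of the class: its electronic barrier and 0.8 kcal/mol on top, give or take 0.6 kcal/mol; at least four counted steps in five bear that out. Tried on this step: 6.6 kcal/mol and 0.8 kcal/mol add up to 7.4 kcal/mol; the calculation gives 7.3 kcal/mol: 0.1 kcal/mol off, inside the margin.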